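I begin at the reactant end, with the structures as drawn: `CO/C=[C:6](/[NH3+:4])[O-:3].[OH2:9]>>CO/C=[C:6](/[NH2:4])[OH:3].[OH2:9]`. The step drawn here, read from left to right, is a proton transfer step of an addition of a nitrogen nucleophile to a heterocumulene (the proton moves in the zwitterion over one relay molecule).

I read the left side now. In `CO/C=[C:6](/[NH3+:4])[O-:3]`, C6 carries both N4 and O3. N4 has a formal positive charge and holds H4. O3 has a formal negative charge. C6 is also double-bonded to a carbon that bears a methoxy group. The partner `[OH2:9]` is the relay molecule, with O9 holding H9. Then the right side. In `CO/C=[C:6](/[NH2:4])[OH:3]` both charges are gone: N4 is a neutral amino nitrogen and O3 holds the former H9. The other product, `[OH2:9]`, has the former H4 on O9. I write the changes down. H4-N4 breaks. H4-O9 forms. O9-H9 breaks. O3-H9 forms. So two bonds form and two break, and O9 is the oxygen that gives up one hydrogen and takes up the other.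

I need two conventions from here on. Unless something else is named, an energy here is an electronic energy at B3LYP-D3(BJ)/ma-def2-SVP (with p functions on hydrogen) in a conductor-like polarizable continuum model of water, and a barrier is counted from the complex of the two partners; the geometries were optimised in that medium too. By bond order is meant the Wiberg bond order in the IAO basis, by charge the IAO charge.

Now I look at O3-H9 and H4-O9, the two bonds that form. 2% into the stretch of the path in which the bonds change, the electronic energy at B3LYP-D3(BJ)/ma-def2-SVP (with p functions on hydrogen) in a conductor-like polarizable continuum model of water stands at 1.0 kcal/mol above the complex of the two partners; H4-O9 is 1.79 Å long (bond order 0.10), O3-H9 is 1.60 Å long (0.17), H4-N4 is 1.05 Å long (0.78), O9-H9 is 1.01 Å long (0.71).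

Where on this stretch does the transition state lie? The transition state lies at 46% of the stretch of the path in which the bonds change. The climb to it comes out as an 8.6 kcal/mol barrier in electronic energy above the complex of the two partners at B3LYP-D3(BJ)/ma-def2-SVP (with p functions on hydrogen) in a conductor-like polarizable continuum model of water. Beside it stands a 9.9 kcal/mol barrier in electronic energy above the complex of the two partners at ωB97M-V/def2-TZVP//B3LYP-D3(BJ)/ma-def2-SVP (with p functions on hydrogen) in a conductor-like polarizable continuum model of water.

How far have the bond changes come there? Judged by how far the bond changes have come at the transition state, 46% on average (under 40% early, over 60% late), the transition state is central; the per cent of the stretch says where it lies on the way, which is another measure. Which stands further along at that point, O3-H9 or H4-O9? At the transition state, O3-H9 is further along than H4-O9. And O9-H9 against H4-N4? At the transition state, O9-H9 is further along than H4-N4.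

Do H4-O9 and H4-N4 change together or one after the other? Along the path H4-O9 and H4-N4 change together. And O3-H9 with O9-H9? Along the path O3-H9 and O9-H9 change together. The path runs in one stage.

Now I look at H4-N4 and O9-H9, the two bonds that break. 50% into the stretch of the path in which the bonds change, the electronic energy at B3LYP-D3(BJ)/ma-def2-SVP (with p functions on hydrogen) in a conductor-like polarizable continuum model of water stands at 8.4 kcal/mol above the complex of the two partners; H4-O9 is 1.37 Å long (bond order 0.34), O3-H9 is 1.07 Å long (0.58), H4-N4 is 1.19 Å long (0.56), O9-H9 is 1.40 Å long (0.30). At 50% of that stretch the path is not yet at its end: the energy there lies 12.8 kcal/mol above the minimum at the product end of the path. For the whole path the calculation gives a -4.4 kcal/mol reaction energy in electronic energy between the minima at the two ends of the path at B3LYP-D3(BJ)/ma-def2-SVP (with p functions on hydrogen) in a conductor-like polarizable continuum model of water.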